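`CC[N+:3](=[CH2:9])[O-:2].C[C:5](CO)=[CH2:7]>>CC[N:3]1[CH2:9][C@@:5](C)(CO)[CH2:7][O:2]1`

`CC[N+:3](=[CH2:9])[O-:2].C[C:5](C(F)(F)F)=[CH2:7]>>CC[N:3]1[CH2:9][C@:5](C)(C(F)(F)F)[CH2:7][O:2]1`

As drawn, from left to right, either reaction is a 1,3-dipolar cycloaddition of a nitrone to an alkene.

Both members start from the same nitrone: N3 bears an ethyl group and a formal positive charge, O2 bears a formal negative charge, and C9 is a methylene carbon doubly bonded to N3. The alkene of each member has a methylene end, C7, doubly bonded to C5, and C5 carries a methyl group. In both members, C9-C5 and O2-C7 form as new bonds. C9-N3 drops to a single bond, and C5-C7 drops to a single bond. No pair of atoms bonded in the reactants is separated in the product. The members differ in one group, the remaining substituent on C5: a hydroxymethyl group in the hydroxymethyl member and a trifluoromethyl group in the trifluoromethyl member. This group sits directly on C5, an atom that gains a bond to C9. Each product is an isoxazolidine without formal charges, whose saturated five-membered ring runs through O2, N3, C9, C5 and C7 and closes back on O2. N3 keeps its ethyl group. In each product, C5 is a quaternary carbon bonded to C9, C7, the methyl group and the group that varies.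

No lower barrier is named where the two lie within 1.0 kcal/mol; the kind of energy and the medium stay the same throughout: electronic energy, in the gas phase; each structure is the one optimised at B3LYP-D3(BJ)/def2-SVP, whatever the level of its energy; the two barriers have the same kind of zero: the separated molecules.

The hydroxymethyl member's barrier stands at 18.0 kcal/mol and the trifluoromethyl member's at 14.4 kcal/mol at B3LYP/def2-SVP; the gap is 3.6 kcal/mol, and the lower barrier is the trifluoromethyl member's.

The barriers at B3LYP-D3(BJ)/def2-SVP are 9.9 kcal/mol for the hydroxymethyl member and 6.4 kcal/mol for the trifluoromethyl member; the trifluoromethyl member's is the lower by 3.5 kcal/mol.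

The change from B3LYP/def2-SVP to B3LYP-D3(BJ)/def2-SVP moves the hydroxymethyl member's barrier by -8.1 kcal/mol and the trifluoromethyl member's by -8.0 kcal/mol; the gap between the two, counted as the trifluoromethyl member's barrier less the hydroxymethyl member's, changes from -3.6 kcal/mol to -3.5 kcal/mol, by 0.1 kcal/mol.

Among 211 counted pairs that 286 reactions of the class form, barriers move by 8.6 kcal/mol in the median, gaps by 0.5 kcal/mol, each taken without its sign; in eight of ten pairs the gap moves by 1.0 kcal/mol at most; the order that is called at B3LYP/def2-SVP, in 134 pairs, stands at B3LYP-D3(BJ)/def2-SVP in 121, is turned round in none and is too close to call in 13; this pair is among those counted.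

For a further pair of this class, what the gap is at B3LYP/def2-SVP serves as the estimate at B3LYP-D3(BJ)/def2-SVP, and eight of ten stay within 1.0 kcal/mol of that; a single barrier is another matter: its median move, 8.6 kcal/mol, is at least twice the gap's, 0.5 kcal/mol; these numbers are on the change of level alone, not on how true either level is.

This pair's gap moves by 0.1 kcal/mol, within the allowance of 1.0 kcal/mol; the order of the two holds, with the trifluoromethyl member the lower at B3LYP/def2-SVP as at B3LYP-D3(BJ)/def2-SVP.

How often such an estimate holds was counted on some computed cases of the class; for further cases it may hold less often.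

Each member's transition state is the endo one; the exo paths are not compared here. Endo and exo go by the alkene's methyl group here, and not by the group that is varied.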